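Start with what the forecaster could see, and what stayed hidden. It saw the two drawn molecules, the product, the list of bonds that change, and the question. It saw no number. You are in the same position for the next minute, so look at the drawing with me: `CC(C)(C)[CH:3]=[N+:8]=[N-:6].CS[CH:9]=[CH2:4]>>CS[C@H:9]1[C@H:3](C(C)(C)C)[N:8]=[N:6][CH2:4]1`. To fix the names, partner A is `CC(C)(C)[CH:3]=[N+:8]=[N-:6]`, which bears C3, N6 and N8, and partner B is `[CH2:4]=[CH:9]SC`, which bears C4 and C9.

What do the structures alone tell you? C3 bears the tert-butyl group and is joined to N8, which is joined to the terminal N6. In the other molecule C9 bears the methylthio group and C4 is a bare methylene end. C3-C9 forms and N6-C4 forms. The product is a five-membered ring that contains both nitrogen atoms, still joined by a double bond.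

Now the forecast. The forecaster reasoned that both new bonds would form in a single event. It noted that C3 and C9 each carry the large group of their molecule, and it expected this contact to be the more stretched of the two at the saddle point. The contact of N6 with C4 should then be the more advanced one, in the forecaster's view. The forecaster argued that the sulfur group would push electron density toward C4, and it thought that such an alkene would rather offer C4 to the diazo carbon. The orientation asked about is the opposite one, so the forecaster expected a barrier above that of a plain addition of this kind. It also expected a further penalty in free energy from joining two free molecules into one. On the look of the saddle point, the forecaster pictured both bonds roughly midway between contact and full bond, and it guessed a central transition state.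

So much for reasoning from the drawing. What does the optimised saddle point look like? The reacting atoms form a ring of five atoms there, and the path runs in one stage. Take the carbon-carbon contact: the geometry has C3-C9 measuring 2.24 Å at the transition state. On that distance, the forecast of 2.45 Å for C3-C9 came out 0.21 Å too long. The other contact comes out as N6-C4 measuring 2.26 Å. The forecast of 2.20 Å for N6-C4 came out 0.06 Å too short, which counts as a hit. For scale, the finished ring shows C3-C9 measuring 1.54 Å at the product end of the path and N6-C4 measuring 1.48 Å.

How far have the bonds come? You need a convention for that: by bond order is meant the Wiberg bond order in the IAO basis, by charge the IAO charge, at B3LYP-D3(BJ)/def2-SVP. With it, C3-C9 stands at 37% of its change in bond order at the transition state, and N6-C4 stands at 32% of its change in bond order. The calculation adds that on average the two forming bonds stand at 35% of their change in bond order. As to where that places the saddle point along the way, the blind forecast that the transition state would be central does not hold: the saddle point is early.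

Does charge move between the two molecules? A count over the fragments says that partner A has given up 0.09 e of charge at the transition state.

What does it cost to get there? Before any energy, the convention: unless something else is named, an energy here is a free energy (harmonic, 1 atm) at ωB97M-V/def2-TZVP on geometries from B3LYP-D3(BJ)/def2-SVP in the gas phase, and a barrier is counted from the separated molecules. Splitting the electronic barrier into parts, the 19.3 kcal/mol of electronic energy to distort partner A, the 8.7 kcal/mol of electronic energy to distort partner B and the electronic interaction energy of -15.3 kcal/mol between them add up to the barrier of 12.7 kcal/mol in electronic energy above the separated molecules at B3LYP-D3(BJ)/def2-SVP in the gas phase. Between the two partners, the electronic distortion energy of partner B at B3LYP-D3(BJ)/def2-SVP in the gas phase, 8.7 kcal/mol, is smaller than that of partner A, 19.3 kcal/mol. Does a surrounding medium change the climb? In the calculation, going from the gas phase to the SMD (solvation model based on density) continuum model of acetonitrile at B3LYP-D3(BJ)/def2-SVP, in electronic energy, moves the barrier, counted from the separated molecules, by 0.0 kcal/mol, which counts as about the same. And the far side of the hill? The ring closure comes with a -20.4 kcal/mol reaction energy in free energy (harmonic, 1 atm) between the separate, relaxed molecules of the two sides at ωB97M-V/def2-TZVP//B3LYP-D3(BJ)/def2-SVP in the gas phase.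

Now the height itself. Across the methods tried, keeping the structures of the saddle point and of the minima on both sides as B3LYP-D3(BJ)/def2-SVP gave them, the barrier in free energy (harmonic, 1 atm) above the separated molecules in the gas phase is 26.9 kcal/mol at B3LYP-D3(BJ)/def2-SVP, 25.1 kcal/mol at B3LYP-D3(BJ)/6-31G(d), 26.4 kcal/mol at PBE0-D3(BJ)/def2-SVP, 28.8 kcal/mol at PBE0-D3(BJ)/def2-TZVP and 30.8 kcal/mol at ωB97M-V/def2-TZVP. For the barrier, the blind forecast of 31.0 kcal/mol for the barrier in free energy (harmonic, 1 atm) above the separated molecules at ωB97M-V/def2-TZVP//B3LYP-D3(BJ)/def2-SVP in the gas phase came out 0.2 kcal/mol too high, which counts as a hit.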